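Let us begin at the reactant end of the path, before any bond has started to change, with two separate molecules in front of you. Write the reaction down: `C[C:7](C)=[S+:3][O-:9].CC(=O)[C:6]#[CH:1]>>CC(=O)[C:6]1=[CH:1][C:7](C)(C)[S:3][O:9]1`. The step drawn here, read from left to right, is a 1,3-dipolar cycloaddition of a sulfine (a thiocarbonyl oxide) to an alkyne.

What do you have on the left? The sulfine is a chain of three heavy atoms: C7, S3 and O9. C7 is joined to S3 by a double bond. S3 carries the formal positive charge, and O9, bound to S3 by a single bond, carries the formal negative charge. And what sits on C7? Two methyl groups, and C7 bears no hydrogen. S3 and O9 bear no further group.

Now the alkyne. Its triple bond runs between C1 and C6. C1 is the terminal carbon and bears one hydrogen. C6 bears an acetyl group, so a carbonyl carbon stands right next to this reacting atom, with its oxygen and its methyl group one atom further out.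

Which atoms have to meet? Read the labels across the arrow. C7 ends up bonded to C1, and O9 ends up bonded to C6. Those are the two new bonds: C7-C1 forms and O9-C6 forms. Does anything break? No bond is lost outright in this step. C7-S3 drops to a single bond. C1-C6, a triple bond on the left, is drawn as a double bond on the right. S3 stays joined to both C7 and O9, and the drawing on the right shows no formal charge on either S3 or O9.

What does the right-hand side look like, then? A ring of five atoms closes: go round it from C6 to C1, on to C7, to S3, to O9, and back to C6. C6 now bears O9, the acetyl group and its double bond to C1. C1 keeps its hydrogen. C7 keeps its two methyl groups and is now bonded to C1 and S3 as well, with no hydrogen on it.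

And between the two ends? At the saddle point the reacting atoms form a ring of five atoms: C7, C1, C6, O9 and S3.

At B3LYP-D3(BJ)/def2-SVP in the gas phase: electronic energies, counted from the complex of the two partners; a bond's progress is the share made of its change in Wiberg bond order between the path's two ends. This step's barrier is 19.8 kcal/mol and its reaction energy -53.5 kcal/mol. The saddle point has C7-C1 at 2.07 Å (bond order 0.42) and O9-C6 at 2.37 Å (bond order 0.21). There the two forming bonds have come 31% of their way on the mean; in its class, 405 steps computed alike, the median is 30% and eight of ten lie between 28% and 31%: this step lies at the upper edge of that span, within a point of its end. Of these steps the half with a reaction energy of -57.5 kcal/mol or under has its saddle points at a median of 29%, the other half at 30%: within a point of each other: in this class the two halves do not part; this step is of the less downhill half. Beside two other classes computed alike, from the most downhill on, each with its median reaction energy and the median of how far the bonds have come at its saddle points: this step's own class, 405 steps: -57.5 kcal/mol, 30%; 162 steps of the kind a [3,3]-sigmatropic rearrangement of an allylic cyanate or thiocyanate to an isocyanate or isothiocyanate: -29.8 kcal/mol, 38%; 34 steps of the kind a Nazarov cyclisation: -2.8 kcal/mol, 45%. In this step's class the bonds have come within 2 points of the class's median in eight of ten or more of the steps: so much to allow for on a next step of the class. Oxidised sulfur needs a larger basis than def2-SVP. With the geometries unchanged, a better level, ωB97M-V/def2-TZVP, gives this step a barrier of 27.2 kcal/mol. For steps of this kind ωB97M-V/def2-TZVP puts the reaction energy about 8 kcal/mol higher than B3LYP-D3(BJ)/def2-SVP does, which would make it about -46 kcal/mol for this step. At ωB97M-V/def2-TZVP the median reaction energy for this step's class would be about -50 kcal/mol in place of -57.5 kcal/mol.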